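`CC(=O)O/[CH:5]=[CH:3]/[CH:7]=[CH2:8].C[N:9]=[O:6]>>CC(=O)O[C@H:5]1[CH:3]=[CH:7][CH2:8][O:6][N:9]1C`

`[CH2:5]=[CH:3][CH:7]=[CH2:8].C[N:9]=[O:6]>>C[N:9]1[CH2:5][CH:3]=[CH:7][CH2:8][O:6]1`

Each of the two reactions drawn here, read from left to right, is a hetero-Diels-Alder reaction of a diene with a heterodienophile.

The acetoxy member and the hydrogen member share one partner, nitrosomethane, in which N9 carries a methyl group and is double-bonded to O6. They also share a chain of four carbons, C5, C3, C7 and C8, drawn with double bonds at C5-C3 and C7-C8. In each reaction two bonds form: C5-N9 joins one end of the chain to the nitrogen, and C8-O6 joins the other end to the oxygen. No bond breaks as drawn. C5-C3 drops to a single bond, C7-C8 drops to a single bond, N9-O6 drops to a single bond, and C3-C7 rises to a double bond. The one difference lies on C5: the acetoxy member has an acetoxy group there, bound through its ester oxygen, and the hydrogen member has a hydrogen atom in that place. The group therefore sits directly on a reacting atom, an end of the new C5-N9 bond. Each product is a six-membered ring of C5, C3, C7, C8, O6 and N9, with the methyl group on N9 and the ring double bond at C3-C7. In the acetoxy member's product, C5 is a ring carbon bearing the acetoxy group and one hydrogen; in the hydrogen member's product, C5 is a ring methylene.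

The geometries come from B3LYP-D3(BJ)/def2-SVP for both levels; no lower barrier is named where the two lie within 1.0 kcal/mol; for either member a barrier is the height above the separated molecules; every barrier below is an electronic energy in the gas phase. Each member's transition state is the exo one; the endo paths are not compared here.

The barriers at M06-2X/def2-TZVP are 20.2 kcal/mol for the acetoxy member and 21.1 kcal/mol for the hydrogen member; at 0.9 kcal/mol apart the two are too close to call.

At ωB97M-V/def2-TZVP the calculation gives 20.2 kcal/mol for the acetoxy member and 21.9 kcal/mol for the hydrogen member: the acetoxy member has the lower one, by 1.7 kcal/mol.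

The acetoxy member's barrier moves by 0.0 kcal/mol from M06-2X/def2-TZVP to ωB97M-V/def2-TZVP, the hydrogen member's by +0.8 kcal/mol; the gap between the two, counted as the hydrogen member's barrier less the acetoxy member's, changes from +0.9 kcal/mol to +1.7 kcal/mol, by 0.8 kcal/mol.

Across 527 counted pairs of 530 reactions in this class, by size, the median move is 0.5 kcal/mol for a barrier and 0.2 kcal/mol for a gap, and eight gaps of ten move by 0.4 kcal/mol or less; the order that is called at M06-2X/def2-TZVP, in 379 pairs, stands at ωB97M-V/def2-TZVP in 361, is turned round in none and is too close to call in 18; this pair is among those counted.

When a further pair of the class is taken up, what the gap is at M06-2X/def2-TZVP serves as the estimate at ωB97M-V/def2-TZVP, and 0.4 kcal/mol is what eight of ten keep within; against a gap's 0.2 kcal/mol, a barrier's own median move is 0.5 kcal/mol: twice as much or more; these numbers are on the change of level alone, not on how true either level is.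

This pair's gap moves by 0.8 kcal/mol, beyond the 0.4 kcal/mol that eight of ten keep; the order of the two is too close to call at M06-2X/def2-TZVP and called at ωB97M-V/def2-TZVP, with the acetoxy member the lower.

How often such an estimate holds was counted on some computed cases of the class; for further cases it may hold less often.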